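`CC[C:6]1=[CH:9][S:5][C:2](C)(C)[CH:7]=[CH:3]1>>CC/[C:6]([CH:9]=[S:5])=[CH:3]/[CH:7]=[C:2](C)C`

`CC(C)(C)[C:6]1=[CH:9][S:5][C:2](C)(C)[CH:7]=[CH:3]1>>CC(C)(C)/[C:6](=[CH:3]/[CH:7]=[C:2](C)C)[CH:9]=[S:5]`

The pair shown is made of two reactions of a single class: from left to right as drawn, a six-electron ring opening of a 2H-thiopyran, in which the bond from sulfur to the saturated ring carbon breaks, to an open-chain thiocarbonyl compound with a cis middle double bond each time.

Single change between the two structures: the group on C6, ethyl in the ethyl member, tert-butyl in the tert-butyl member. Left-hand side of each reaction: a six-membered ring holding one sulfur atom. Ring order: S5, C2, C7, C3, C6, C9, with C2 as the saturated carbon carrying two methyl groups and with C7-C3 and C6-C9 drawn as double bonds. Right-hand side of each: an open chain in the order S5, C9, C6, C3, C7, C2, with S5 at one end and the two methyl groups on C2 at the other.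

Bond changes, the same for both members: S5-C2 breaks, and no pair of atoms that was unbonded on the left is bonded on the right. S5-C9 rises to a double bond. C3-C6 rises to a double bond. C2-C7 rises to a double bond. C7-C3 drops to a single bond. C6-C9 drops to a single bond.

Where the changed group sits: directly on C6, an atom whose bonds change, on both sides. In the ring, C6 stands opposite C2 and is bonded to C9, the neighbour of S5. In the chain, C6 carries the group beside C9, the thiocarbonyl carbon, and is double-bonded to C3.

Structures are not part of the comparison: reactants and products are those of B3LYP-D3(BJ)/def2-SVP, and so are the harmonic frequencies; which member has the lower, that is the more negative, reaction energy is said only for differences above 1.0 kcal/mol; either member's reaction energy is a difference between the reactant and the product, each at its lowest located minimum: right-hand side less left-hand side; the reaction energies compared come from the single level B3LYP-D3(BJ)/def2-SVP, for the gas phase; in the free energies the temperature is 298.15 K and each molecule is an ideal gas at 1 atm.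

The ethyl member's reaction energy in electronic energy amounts to 10.5 kcal/mol, the tert-butyl member's to 15.5 kcal/mol; the two differ by 5.0 kcal/mol, with the ethyl member the lower.

In free energy, 7.7 kcal/mol is computed as the reaction energy of the ethyl member, 12.2 kcal/mol as that of the tert-butyl member; the ethyl member's reaction energy is the lower of the two, by 4.5 kcal/mol.

On paper, the tert-butyl member's reaction forwards and the ethyl member's backwards add up to an exchange, whose energy is the tert-butyl member's reaction energy less the ethyl member's.

The step from electronic energy to free energy changes the reaction energy of the ethyl member by -2.8 kcal/mol and that of the tert-butyl member by -3.3 kcal/mol; the difference was +5.0 kcal/mol and becomes +4.5 kcal/mol: a change of 0.5 kcal/mol.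

For this class the count runs over 222 pairs, which draw on 205 reactions: by size, reaction energies shift by 2.8 kcal/mol in the median and differences change by 0.3 kcal/mol; eight in ten differences change by no more than 0.6 kcal/mol; of 181 pairs with a lower member in electronic energy, that member is still the lower in free energy in 171, the other one in none, and the call is too close in 10; this pair was itself counted.

For a pair of the class that was not counted, estimate the difference in free energy by the one in electronic energy; eight times out of ten the two lie within 0.6 kcal/mol; the ranking is kept in 171 of 181 ranked pairs; for a single reaction energy the median shift is 2.8 kcal/mol, two times the difference's 0.3 kcal/mol or more; the accuracy of the harmonic treatment is not what these counts test.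

This pair's own difference changes by 0.5 kcal/mol between the two settings, within the rule's 0.6 kcal/mol; in electronic energy as in free energy, the lower reaction energy belongs to the ethyl member.

How often such an estimate holds was counted on some computed cases of the class; for further cases it may hold less often.

With the geometries unchanged, a better level, ωB97M-V/def2-TZVP, gives electronic reaction energies of +17.5 kcal/mol for the ethyl member and +22.8 kcal/mol for the tert-butyl member.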